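Start with the drawn reaction, `C[C-:4](C)[N+:1]#[CH:9].CN(C)C(=O)[C:7]#[N:8]>>CN(C)C(=O)[C:7]1=[N:8][C:4](C)(C)[N:1]=[CH:9]1`. C4 carries two methyl groups and the formal negative charge, N1 beside it carries the formal positive charge, and C9 carries one hydrogen. On the other molecule, C7 is bonded to the carbonyl carbon of the dimethylamide group, and N8 stands at the end of the cyano group with no substituent.

As drawn, from left to right, this step is a 1,3-dipolar cycloaddition of a nitrile ylide to a cyano group. Here partner A is `[CH:9]#[N+:1][C-:4](C)C`, which bears N1, C4 and C9, and partner B is `CN(C)C(=O)[C:7]#[N:8]`, which bears C7 and N8. Two bonds form, C9-C7 and C4-N8. C7-N8 is drawn triple in partner B and double in the product, and N1-C9 is drawn triple in partner A and double in the product. The product holds a five-membered ring.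

The drawing leaves several questions open. How far have the two new bonds come at the saddle point? Which partner gives up charge? What does it cost to bend each partner into shape, and how high is the barrier?

The saddle point shows lengths of 2.23 Å for C9-C7 and 2.35 Å for C4-N8 at the transition state. For comparison, the product has C9-C7 at 1.49 Å at the product end of the path and C4-N8 at 1.47 Å. Lengths alone give no measure of progress, and for that we turn to bond orders: bond orders are Wiberg bond orders in the IAO basis and charges are IAO charges, at B3LYP-D3(BJ)/def2-SVP. The optimised structure has a C9-C7 bond order of 0.28 at the transition state and a C4-N8 bond order of 0.19. Of the bonds already drawn in the partners, the saddle point has a C7-N8 bond order of 2.58 and an N1-C4 bond order of 1.47. The two forming bonds have made 23% of their change in bond order on average. This is an early transition state, and along the path the bonds change in one stage.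

Which way does the charge run? Partner A has given up 0.22 e of charge at the transition state, and partner B has taken up 0.22 e of charge at the transition state.

Now for the energies: what follows is electronic energy at PBE0-D3(BJ)/def2-TZVP on geometries from B3LYP-D3(BJ)/def2-SVP in the gas phase, with each barrier counted from the separated molecules, wherever nothing else is named. What does the bending cost? The electronic distortion energy of partner A at B3LYP-D3(BJ)/def2-SVP in the gas phase, 11.5 kcal/mol, is larger than that of partner B, 5.4 kcal/mol. Between the two bent molecules, the calculation has an electronic interaction energy of -19.7 kcal/mol between the two distorted partners at the transition state at B3LYP-D3(BJ)/def2-SVP in the gas phase.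

How high is the barrier? The step comes out with a barrier of -2.8 kcal/mol in electronic energy above the separated molecules at PBE0-D3(BJ)/def2-TZVP//B3LYP-D3(BJ)/def2-SVP in the gas phase. From the bound pair, the same saddle point has a barrier of 6.3 kcal/mol in electronic energy above the complex of the two partners at PBE0-D3(BJ)/def2-TZVP//B3LYP-D3(BJ)/def2-SVP in the gas phase. Counted from the separated molecules this barrier is negative: the two first bind to a complex 9.1 kcal/mol below them, and the saddle point still lies below where they started.

Where does the step end? The ring product comes with a reaction energy that comes to -69.4 kcal/mol in electronic energy between the separate, relaxed molecules of the two sides at PBE0-D3(BJ)/def2-TZVP//B3LYP-D3(BJ)/def2-SVP in the gas phase.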